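A: The very first thought on seeing the two sides goes to the ring on the left: `CC[n:7]1[n:6][c:5](-c2ccco2)[o:2][c:9]1=O>>CC[N-:7][N+:6]#[C:5]c1ccco1.O=[C:9]=[O:2]`.

B: What does the drawing make of it?

A: As drawn, from left to right, this step is a loss of carbon dioxide from a 1,3,4-oxadiazol-2(3H)-one to a nitrile imine.

B: Read me the atoms.

A: The ring has five atoms: N7, N6, C5, O2 and C9. C5 carries the furyl group, N7 carries the ethyl group, and C9 carries the carbonyl oxygen. C5-O2 and N7-C9 break. C9 departs with both of its oxygens as carbon dioxide, while C5, N6 and N7 stay joined as the nitrile imine.

B: How did the forecaster read those two bonds?

A: The forecaster reasoned that C5-O2 would be a plain ester-type single bond. It expected the furyl group to help as that bond lengthened. The forecaster reasoned that N7-C9 would resist stretching because of partial double-bond character from the carbonyl. It expected C5-O2 to be the more stretched at the transition state, with N7-C9 stretched but shorter.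

B: And the energy?

A: The forecaster thought the cost would lie wholly in bond breaking, partly repaid by carbon dioxide and by the delocalized new fragment. It judged that tearing a stable neutral ring into a small gas and a reactive fragment should fix the height of the barrier. The forecaster concluded that the transition state would be late because it would resemble the products more than the reactant.

B: Start with the energy, then. What is the convention?

A: Unless the sentence names something else, read every energy as electronic energy at ωB97M-V/def2-TZVP on geometries from B3LYP-D3(BJ)/def2-SVP in the gas phase and every barrier as measured from the reactant at its lowest located minimum. Between the two sides the calculation has a reaction energy that comes to 49.5 kcal/mol in electronic energy between the separate, relaxed molecules of the two sides at ωB97M-V/def2-TZVP//B3LYP-D3(BJ)/def2-SVP in the gas phase. The climb to the saddle point comes out as a 58.2 kcal/mol barrier in electronic energy above the reactant at its lowest located minimum at ωB97M-V/def2-TZVP//B3LYP-D3(BJ)/def2-SVP in the gas phase. The blind forecast of 38.0 kcal/mol for the barrier in electronic energy above the reactant at its lowest located minimum at ωB97M-V/def2-TZVP//B3LYP-D3(BJ)/def2-SVP in the gas phase turned out 20.2 kcal/mol too low.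

B: Now the geometry. What happens at C5-O2?

A: The optimised structures have a C5-O2 distance of 1.36 Å at the reactant end of the path and a C5-O2 distance of 2.52 Å at the transition state. The forecast of 2.05 Å for C5-O2 turned out 0.47 Å too short.

B: And the partner bond, N7-C9?

A: Here the computed path has an N7-C9 distance of 1.37 Å at the reactant end of the path and an N7-C9 distance of 1.69 Å at the transition state. The forecast of 1.85 Å for N7-C9 turned out 0.16 Å too long.

B: Distances are one measure. How far have the bonds come electronically?

A: By bond order is meant the Wiberg bond order in the IAO basis, by charge the IAO charge, at B3LYP-D3(BJ)/def2-SVP. The saddle point carries a C5-O2 bond order of 0.09 at the transition state and an N7-C9 bond order of 0.58. Among the remaining ring bonds it has a C5-N6 bond order of 2.07, a C9-O2 bond order of 1.62 and an N6-N7 bond order of 1.34. C5-O2 has made 91% of its change in bond order, while N7-C9 has made 51% of its change in bond order. On average the two breaking bonds stand at 71% of their change in bond order.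

B: What about the ring oxygen's charge?

A: For O2 the calculation shows a charge of -0.31 e on O2 at the reactant end of the path and a charge of -0.51 e on O2 at the transition state.

B: And the course of the path?

A: The path runs in one stage, with a synchronicity of 0.72 at the transition state.

B: Then the look of the transition state?

A: The blind forecast that the transition state would be late holds: the transition state is late.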